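How far does the barrier of this step differ from one level of theory to the next?

Let us start from the drawing, before any energy: `Fc1c(F)c(F)c([N:5]=[N+:3]=[N-:8])c(F)c1F.C[C:4](C)=[CH:6][N+](=O)[O-]>>C[C:4]1(C)[N:8]=[N:3][N:5](c2c(F)c(F)c(F)c(F)c2F)[C@H:6]1[N+](=O)[O-]`. On the left, N5 is the azide nitrogen that carries the aromatic ring with its five fluorine atoms, N3 is the central nitrogen, and N8 is the end nitrogen, with no further group on it. In the other molecule, C4 carries two methyl groups, and C6 carries one hydrogen and the nitro group. On the right, a ring of five atoms is drawn: C4, N8, N3, N5 and C6. Two bonds form, N5-C6 and N8-C4. N5-N3 drops to a single bond, and so does C6-C4. As drawn, from left to right, this step is a 1,3-dipolar cycloaddition of an azide to an alkene. At the saddle point, the reacting atoms form a ring of five atoms.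

The saddle point and the minima on both sides were optimised at B3LYP-D3(BJ)/def2-SVP. Each other level is a single point on those geometries. Two questions stand open. How high is the barrier at each level? And how far, and in which direction, does each level stand from the geometry's own?

The setting, unless another is named: electronic energy, B3LYP-D3(BJ)/def2-SVP, the gas phase, with a barrier measured from the separated molecules. The calculation opens with a 12.2 kcal/mol barrier in electronic energy above the separated molecules at B3LYP-D3(BJ)/def2-SVP in the gas phase. The first single point changes the basis set and keeps the rest of the level, and it yields an 11.2 kcal/mol barrier in electronic energy above the separated molecules at B3LYP-D3(BJ)/6-31G(d)//B3LYP-D3(BJ)/def2-SVP in the gas phase. On that same basis set, a different functional yields a 15.4 kcal/mol barrier in electronic energy above the separated molecules at M06-2X/6-31G(d)//B3LYP-D3(BJ)/def2-SVP in the gas phase. The next single point brings a 16.8 kcal/mol barrier in electronic energy above the separated molecules at PBE0-D3(BJ)/def2-TZVP//B3LYP-D3(BJ)/def2-SVP in the gas phase. The last two levels share a functional and differ in basis set: they come out as a 16.5 kcal/mol barrier in electronic energy above the separated molecules at ωB97X-D/def2-SVP//B3LYP-D3(BJ)/def2-SVP in the gas phase and a 22.2 kcal/mol barrier in electronic energy above the separated molecules at ωB97X-D/def2-TZVP//B3LYP-D3(BJ)/def2-SVP in the gas phase.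

Now the product side of the step, taken through the levels in the same order. The geometry's own level has a -28.7 kcal/mol reaction energy in electronic energy between the separate, relaxed molecules of the two sides at B3LYP-D3(BJ)/def2-SVP in the gas phase. The two single points on the other basis set come to a -29.4 kcal/mol reaction energy in electronic energy between the separate, relaxed molecules of the two sides at B3LYP-D3(BJ)/6-31G(d)//B3LYP-D3(BJ)/def2-SVP in the gas phase and a -36.1 kcal/mol reaction energy in electronic energy between the separate, relaxed molecules of the two sides at M06-2X/6-31G(d)//B3LYP-D3(BJ)/def2-SVP in the gas phase. Then stands a -29.8 kcal/mol reaction energy in electronic energy between the separate, relaxed molecules of the two sides at PBE0-D3(BJ)/def2-TZVP//B3LYP-D3(BJ)/def2-SVP in the gas phase. The closing pair reads as a -36.2 kcal/mol reaction energy in electronic energy between the separate, relaxed molecules of the two sides at ωB97X-D/def2-SVP//B3LYP-D3(BJ)/def2-SVP in the gas phase and a -28.8 kcal/mol reaction energy in electronic energy between the separate, relaxed molecules of the two sides at ωB97X-D/def2-TZVP//B3LYP-D3(BJ)/def2-SVP in the gas phase.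

That leaves the second question, and we return to the barrier, one level at a time. Taking the first single point, with B3LYP-D3(BJ)/def2-SVP as the reference, B3LYP-D3(BJ)/6-31G(d)//B3LYP-D3(BJ)/def2-SVP moves the barrier, counted from the separated molecules, by no more than 1.0 kcal/mol, in electronic energy in the gas phase: the two values count as about the same. For the next one, with B3LYP-D3(BJ)/def2-SVP as the reference, M06-2X/6-31G(d)//B3LYP-D3(BJ)/def2-SVP gives a barrier, counted from the separated molecules, that is 3.2 kcal/mol higher, in electronic energy in the gas phase. Turning to the third, with B3LYP-D3(BJ)/def2-SVP as the reference, PBE0-D3(BJ)/def2-TZVP//B3LYP-D3(BJ)/def2-SVP gives a barrier, counted from the separated molecules, that is 4.6 kcal/mol higher, in electronic energy in the gas phase. At the fourth, with B3LYP-D3(BJ)/def2-SVP as the reference, ωB97X-D/def2-SVP//B3LYP-D3(BJ)/def2-SVP gives a barrier, counted from the separated molecules, that is 4.3 kcal/mol higher, in electronic energy in the gas phase. And at the fifth, with B3LYP-D3(BJ)/def2-SVP as the reference, ωB97X-D/def2-TZVP//B3LYP-D3(BJ)/def2-SVP gives a barrier, counted from the separated molecules, that is 10.0 kcal/mol higher, in electronic energy in the gas phase.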